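On seeing the structures, the forecaster thought of four atoms changing partners at once in one small ring. What do the drawings themselves say? The reactant is `CC(N)CC(C)C=O`, written with labels as `CC(C[CH:4](C)N)[CH:5]=O`. C5 is the aldehyde carbon and carries H5. C4 carries the amino group, a methyl group and H4. In the products `CC1C[C:4](C)(N)[C:5]1=O` and `[H][H]` a four-membered ring with a ketone has closed and a hydrogen molecule has left. C4-H4 breaks and C5-H5 breaks, while C4-C5 forms and H4-H5 forms. The reacting atoms make a ring of four atoms at the transition state.

How high would such a step stand? The forecaster reasoned that a four-center loss of a hydrogen molecule would be very unfavorable as a thermal process. It reasoned that both bonds from carbon to hydrogen would have to stretch while the two carbons were still apart, so that the saddle point would pay for two weakened bonds and would get back only a small return from the two new ones. The forecaster judged that the amino group and the carbonyl group could ease the removal of the two hydrogens somewhat, but that they could not remove the cost of the four-center arrangement. A very high barrier was therefore expected.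

Where on the path would the saddle point lie? The forecaster argued that the trade of two bonds to hydrogen for a hydrogen molecule and a small ring should cost energy overall, and that the transition state should therefore be late. At that point the new carbon-carbon bond was expected to be still long, and the aldehyde bond to hydrogen was expected to be clearly stretched.

What has to be known to test this? The geometry comes before anything else. The starting lengths are needed for scale: the calculation gives C4-H4 at 1.11 Å at the reactant end of the path and C5-H5 at 1.12 Å. The saddle point of the calculation shows 1.04 Å for H4-H5 and 1.95 Å for C4-C5 and 1.80 Å for C4-H4 and 1.52 Å for C5-H5 at the transition state. Between the two bonds to hydrogen, C5-H5 at the transition state, 1.52 Å, is shorter than C4-H4, 1.80 Å. For the ends of the two new bonds the calculation gives C4-C5 at 1.55 Å at the product end of the path and H4-H5 at 0.76 Å.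

Lengths alone leave open how much bonding remains, and that calls for a convention: the bond orders are of Wiberg's kind, in the IAO basis and the charges are IAO charges, at B3LYP-D3(BJ)/def2-SVP. By that count, the bond order of C4-H4 at the transition state, 0.09, is smaller than that of C5-H5, 0.35. For the new bonds, the bond order of C4-C5 at the transition state, 0.43, is larger than that of H4-H5, 0.27. How far has each bond come? C4-H4 stands at 90% of its change in bond order at the transition state, and H4-H5 stands at 28% of its change in bond order. In the calculation C4-H4 is further along than H4-H5 at the transition state. Over the whole set, on average the four forming and breaking bonds stand at 57% of their change in bond order at the transition state. The calculation also gives a synchronicity of 0.78 at the transition state, and the path has a single stage.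

Does charge move in the four-membered array? The calculation puts a charge of 0.20 e on H4 at the transition state and a charge of -0.03 e on H5.

Now the energies, and with them a second convention: energies are given in electronic energy at ωB97M-V/def2-TZVP//B3LYP-D3(BJ)/def2-SVP in the gas phase, unless something else is named, and a barrier is counted from the minimum at the reactant end of the path. The calculation gives a reaction energy of 26.6 kcal/mol in electronic energy between the minima at the two ends of the path at ωB97M-V/def2-TZVP//B3LYP-D3(BJ)/def2-SVP in the gas phase. The climb to the saddle point comes out as a 91.7 kcal/mol barrier in electronic energy above the minimum at the reactant end of the path at ωB97M-V/def2-TZVP//B3LYP-D3(BJ)/def2-SVP in the gas phase.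

What became of each item? On the barrier: the blind forecast of 105.0 kcal/mol for the barrier in electronic energy above the minimum at the reactant end of the path at ωB97M-V/def2-TZVP//B3LYP-D3(BJ)/def2-SVP in the gas phase came out 13.3 kcal/mol too high. On the place of the saddle point along the path: the blind forecast that the transition state would be late does not hold: the transition state is central. On the new carbon-carbon bond: the blind forecast of 2.05 Å for C4-C5 at the transition state came out 0.10 Å too long, which counts as a hit. On the aldehyde bond to hydrogen: the forecast of 1.55 Å for C5-H5 came out 0.03 Å too long, which counts as a hit.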